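Look with me at the reaction as drawn: `n1ccccc1/[CH:8]=[CH:9]/C(/C=C/C=C/c1ccccn1)=O.[CH:3]1=[CH:2][CH:1]=[CH:7]C1.O=c1c(Nc2ccccc2)c(Nc2ccccc2)c1=O>>c1c([C@@H:8]2[C@@H:9](C(/C=C/C=C/c3ccccn3)=O)[C@H:7]3[CH:1]=[CH:2][C@@H:3]2C3)nccc1.c1cc(Nc2c(=O)c(c2Nc2ccccc2)=O)ccc1`. What sits on the reacting atoms? C9 carries the carbonyl carbon of the substrate, and on the far side of that carbonyl runs a chain of two alkenes that finishes in a pyridine ring. C8 carries another pyridine ring, joined through the ring carbon next to nitrogen. In the cyclopentadiene, C3 and C7 are each bonded to the methylene carbon, and C2 and C1 lie between them. The diphenylsquaramide is drawn unchanged on both sides of the arrow, with no bond drawn to a reacting atom.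

In kind, the step is a Diels-Alder reaction of an unsaturated carbonyl compound with a squaramide beside it.

What has to change, then? C8-C3 forms as a new bond, and C9-C7 forms as a new bond. C9-C8 falls to a single bond. C3-C2 drops to a single bond, C1-C7 drops to a single bond, and C2-C1 turns into a double bond.

That leaves you with some open questions. Which new bond has come further at the saddle point? How far have the double bonds changed there? How high is the barrier, and where does the step finish? The energies and geometries were produced by OrbMol v2, a neural network potential. The potential was trained to match ωB97M-V with def2-TZVPD. Geometries and energies both carry a correction from a small network trained on like steps at the potential's target DFT level.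

Take the new bonds. C8-C3 at the saddle point, 2.02 Å, is shorter than C9-C7, 2.43 Å. For comparison, the computation returns a C8-C3 distance of 1.57 Å at the path's end and C9-C7 measuring 1.57 Å at the path's end.

Now for the bonds' character. One note on wording: GFN2-xTB provided the bond orders, of Wiberg's kind. The new bonds show a bond order of 0.42 for C8-C3 in the transition structure and a bond order of 0.21 for C9-C7. The bonds drawn double in the reactants come in with a bond order of 1.38 for C9-C8, a bond order of 1.39 for C3-C2 and a bond order of 1.51 for C1-C7. The bond drawn single between the two double bonds of the cyclopentadiene shows a bond order of 1.40 for C2-C1.

So how high is the climb? Gas-phase electronic energy is meant, counted from the starting minimum; at the start of the path the molecules form one complex. The climb comes out as a 14.8 kcal/mol barrier. The barrier starts from one conformer and arrangement of the partners, and a lower one is not ruled out.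

And where does the step finish? For this step the computation shows a reaction energy of -20.8 kcal/mol between the path's two minima, where the products remain together as one complex. A hydrogen bond that is not drawn joins a hydrogen on nitrogen of the diphenylsquaramide to a carbonyl oxygen (two bonds from C9) at all three points. The drawing leaves out a hydrogen bond from another hydrogen on nitrogen of the diphenylsquaramide to a carbonyl oxygen (two bonds from C9), present at all three points. The carbonyl group on the alkene lies under the diene (endo), and the other approach is not told here.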